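`CC(C)(C)[C:6](=[CH2:7])[CH2:9][O:5][C:8](C)=[S:4]`

A tert-butyl group sits on C6, the central carbon of the chain C7, C6, C9, and a methyl group sits on C8, in the step drawn as `CC(C)(C)[C:6](=[CH2:7])[CH2:9][O:5][C:8](C)=[S:4]>>CC(C)(C)[C:6]([CH2:7][S:4][C:8](C)=[O:5])=[CH2:9]`. As drawn, from left to right, this step is a [3,3] rearrangement of an O-allylic thiono compound to the S-allylic thiolo compound, drawn as one step. The reactant is an alkene: C6 has a double bond to the methylene end C7 and a single bond to the methylene carbon C9. C9 bears O5, and O5 links it to C8, which has a double bond to S4, so the sulfur is terminal and the oxygen is the bridge. C6 carries no hydrogen, and the two methylene carbons C7 and C9 carry no substituent. The product is an alkene with C9 as its methylene end, and it carries the acetyl group on sulfur: S4 bridges C7 and C8, and O5 is the terminal atom on C8. S4-C7 is the new bond, and O5-C9 is gone. At C8, C8-O5 rises to a double bond and S4-C8 drops to a single bond. In the carbon chain, C9-C6 rises to a double bond and C6-C7 drops to a single bond. Both levels are run on one set of geometries, from B3LYP-D3(BJ)/def2-SVP; each reaction energy is taken between the reactant and the product, each at its lowest located minimum; the comparison is of electronic energies in the gas phase. At B3LYP-D3(BJ)/def2-SVP this step's reaction energy is -11.8 kcal/mol; at B3LYP-D3(BJ)/def2-TZVP it is -14.1 kcal/mol, a shift of -2.3 kcal/mol. Over 367 counted steps of this class, the median shift is -2.3 kcal/mol and eight of ten fall between -2.7 kcal/mol and -1.8 kcal/mol; this step is among those counted and lies inside that span. On a further step of the class, the estimate of the reaction energy at B3LYP-D3(BJ)/def2-TZVP is the value at B3LYP-D3(BJ)/def2-SVP less 2.3 kcal/mol, with a margin of 0.5 kcal/mol (how far that span reaches from its median); that margin is on the change of level alone. Worked on this step, -11.8 kcal/mol less 2.3 kcal/mol makes -14.1 kcal/mol: the value at B3LYP-D3(BJ)/def2-TZVP, to the tenth; if the 2.3 kcal/mol is left out, the gap comes to 2.3 kcal/mol.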